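Two bonds change hands in `c1ccc([C:3]([S:6][CH2:1][CH:2]=[CH2:5])=[CH2:4])nc1>>c1ccc([C:3](=[S:6])[CH2:4][CH2:5][CH:2]=[CH2:1])nc1`. As drawn, the reactant is an allyl vinyl sulfide whose vinyl carbon carries a pyridyl ring, and the product is a pyridyl thioketone with a butenyl chain. C4-C5 forms and S6-C1 breaks, while the allyl double bond moves from C2-C5 to C1-C2, the vinyl double bond becomes single and a carbon-sulfur double bond appears. The reacting atoms close a ring of six atoms at the transition state, in the boat shape.

Bond by bond, the Wiberg order (IAO basis, at B3LYP-D3(BJ)/def2-SVP) at the reactant end of the path, then at the transition state, then at the product end: C4-C5 0.00, 0.38, 0.97; S6-C1 0.95, 0.42, 0.00; C3-S6 1.01, 1.35, 1.78; C1-C2 1.05, 1.47, 1.97; C4-C3 1.87, 1.46, 1.03; C2-C5 1.95, 1.47, 1.04.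

S6-C1 joins the sulfur to the allyl methylene group, and C4-C5 links the two terminal methylene carbons of the alkenes. In the calculation, of the bonds that form or break, S6-C1, which breaks, has come furthest at the transition state, 56% of its change in bond order, and C4-C5, which forms, least, 39%. A synchronicity of 1 would mean that the bonds that form or break (C4-C5 and S6-C1) have all gone through the same share of their change in bond order at the transition state; it is 0.83, and the bonds that only change their order are not counted in it.

The IAO charges on the labelled atoms, at B3LYP-D3(BJ)/def2-SVP, in e, again at the reactant end of the path, the transition state and the product end: C4 -0.25, -0.24, -0.25; C3 -0.10, -0.10, -0.04; S6 0.08, -0.07, -0.08; C1 -0.31, -0.25, -0.29; C2 -0.12, -0.13, -0.12; C5 -0.28, -0.24, -0.23.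

S6 is the sulfur atom, placed in the reactant between the allyl methylene group and the vinyl carbon that bears the pyridyl ring, and doubly bonded to that carbon in the product. By the computed charges, the largest shift toward negative charge among the labelled atoms on the way to the transition state is S6's: 0.15 e. Of the whole shift in charge on the labelled atoms the larger part lies before the transition state. The Wiberg orders of an atom's own changing bonds, summed at the reactant end of the path, then at the transition state, then at the product end: S6 (S6-C1 and C3-S6): 1.96, 1.77, 1.78, with a value at the transition state that is neither its lowest nor its highest by as much as 0.10.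

For this shift of the allyl group from sulfur to carbon the calculation gives a barrier of 29.8 kcal/mol in electronic energy above the reactant at its lowest located minimum at ωB97M-V/def2-TZVP//B3LYP-D3(BJ)/def2-SVP in the gas phase.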